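`C[C:7]1=[C:1](c2ccc(F)cc2)[CH2:3][C:8](=O)[O:9][CH2:4]1`

Notes to self, groups off the drawing. C7 carries a methyl group and C1 a para-fluorophenyl group, and a double bond joins C7 to C1. Neither of these two carbons has a hydrogen on it. C3 and C4 are both methylene carbons: C3 sits next to C1, on the aryl side, and C4 sits next to C7, on the methyl side. C3 is also bonded to C8, the carbonyl carbon, and C4 to O9, the ring oxygen. C8 and O9 are bonded to each other, and C8 also holds the carbonyl oxygen, which has no label.

Drawn plainly, the reactant is `CC1=C(c2ccc(F)cc2)CC(=O)OC1`: a six-membered ring of five carbons and one oxygen, a cyclic ester. With labels: `C[C:7]1=[C:1](c2ccc(F)cc2)[CH2:3][C:8](=O)[O:9][CH2:4]1`. The whole change: `C[C:7]1=[C:1](c2ccc(F)cc2)[CH2:3][C:8](=O)[O:9][CH2:4]1>>C[C:7]([C:1](c1ccc(F)cc1)=[CH2:3])=[CH2:4].O=[C:8]=[O:9]`.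

In this step the ring comes apart at two bonds: C3-C8 breaks and C4-O9 breaks. C3-C1 rises to a double bond, C7-C4 rises to a double bond, O9-C8 rises to a double bond, and C1-C7 drops to a single bond.

Two molecules come out of the one ring. C8 and O9, along with the carbonyl oxygen, leave as carbon dioxide, `O=C=O`. The four carbons C3, C1, C7 and C4 stay joined in that order as the chain of the diene `[CH2:4]=[C:7](C)[C:1](=[CH2:3])c1ccc(F)cc1`, with C3 and C4 as its two methylene ends. The para-fluorophenyl group stays on C1, an inner carbon of the chain, and the methyl group stays on C7, the other inner carbon, so the two groups remain on neighbouring carbons. No hydrogen moves: C3 and C4 each keep both of theirs. The fluorine stays on its aryl ring, para to C1.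

38 reactions that we have computed ourselves make up a card of this reaction's class: each, as drawn, a retro-hetero-Diels-Alder loss of carbon dioxide from a 3,6-dihydro-2-pyranone to a diene, each with a path that joins its two ends; all of them start from a 3,6-dihydro-2-pyranone with groups at positions 4 and 5, and have an aryl or hetaryl group as their varied group; this reaction, of which the same holds, is not among them. A barrier counts from the minimum at the reactant end of the path; all energies are electronic, at ωB97M-V/def2-TZVP//B3LYP-D3(BJ)/def2-SVP in the gas phase. On the card the middle eight tenths of the barriers run from 43.0 kcal/mol to 48.5 kcal/mol, around a median of 44.5 kcal/mol: that median is the estimate for this reaction. With each member left out in turn, the median of the others misses its barrier by 1.7 kcal/mol on the mean and comes within two kcal/mol for 71% of them. This reaction's calculated barrier is 43.7 kcal/mol. This barrier lies inside the span in which eight of ten of the card's barriers lie. At 0.8 kcal/mol too high, the estimate's miss is smaller than the card's mean error of 1.7 kcal/mol. At the saddle point, C3-C8: between 1.70 Å and 1.78 Å in eight of ten of the card's reactions, 1.75 Å in their median, which is the estimate, 1.71 Å in the calculation, 0.04 Å apart; C4-O9: between 2.17 Å and 2.25 Å in eight of ten of the card's reactions, 2.22 Å in their median, which is the estimate, 2.26 Å in the calculation, 0.04 Å apart. By how far its bonds have changed, this is a central transition state.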